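`N[C:3](=O)[NH:1]O[CH:7]=[O:6]`

Let us write the bond changes on the board as we begin. N1-C7 forms, C3-O6 forms, and N1-C3 breaks. The C7-O6 double bond of the formyl group drops to a single bond. Here is the whole step with its labels: `N[C:3](=O)[NH:1]O[CH:7]=[O:6]>>N[C:3](=O)[O:6][CH:7]1O[NH:1]1`.

Now we read the reactant, `N[C:3](=O)[NH:1]O[CH:7]=[O:6]`. N1 carries one hydrogen and sits between the carbonyl carbon C3 and an oxygen. That oxygen is bonded to the formyl carbon C7, and C7 carries the carbonyl oxygen O6. In the product, `N[C:3](=O)[O:6][CH:7]1O[NH:1]1`, N1 is bonded to C7, so a three-membered ring of C7, the bridging oxygen and N1 has closed. The carbamoyl carbon C3 has left N1 and is now attached to O6. So the carbamoyl group migrates from nitrogen to oxygen while nitrogen and carbon join. At the saddle point the reacting atoms N1, C3, O6 and C7 form a ring of four atoms.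

What do we want to know? How high is the climb to that four-membered arrangement? What does it cost to trade an open chain for the three-membered ring? And how much does the answer move when we keep the structures and change only the level?

A word on conventions, so that we all read the same thing: what follows is electronic energy at B3LYP-D3(BJ)/def2-SVP in the gas phase wherever nothing else is named, with each barrier counted from the minimum at the reactant end of the path. At the level where the geometries were found, the calculation gives a 67.9 kcal/mol barrier in electronic energy above the minimum at the reactant end of the path at B3LYP-D3(BJ)/def2-SVP in the gas phase. For the step from end to end it gives a reaction energy of 29.9 kcal/mol in electronic energy between the minima at the two ends of the path at B3LYP-D3(BJ)/def2-SVP in the gas phase.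

Now we walk through the other levels, one functional at a time, starting with the same functional stripped of its correction term. There the calculation gives a 68.3 kcal/mol barrier in electronic energy above the minimum at the reactant end of the path at B3LYP/def2-SVP//B3LYP-D3(BJ)/def2-SVP in the gas phase. Against our starting value, going from B3LYP-D3(BJ)/def2-SVP to B3LYP/def2-SVP//B3LYP-D3(BJ)/def2-SVP, in electronic energy in the gas phase, moves the barrier, counted from the minimum at the reactant end of the path, by 0.4 kcal/mol, which counts as about the same. The product end comes out with a reaction energy of 29.6 kcal/mol in electronic energy between the minima at the two ends of the path at B3LYP/def2-SVP//B3LYP-D3(BJ)/def2-SVP in the gas phase.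

Next we change both functional and basis set. The calculation then gives a 66.2 kcal/mol barrier in electronic energy above the minimum at the reactant end of the path at M06-2X/def2-TZVP//B3LYP-D3(BJ)/def2-SVP in the gas phase. Set beside the geometry's own level, going from B3LYP-D3(BJ)/def2-SVP to M06-2X/def2-TZVP//B3LYP-D3(BJ)/def2-SVP, in electronic energy in the gas phase, lowers the barrier, counted from the minimum at the reactant end of the path, by 1.7 kcal/mol. For the two ends we find a reaction energy of 23.8 kcal/mol in electronic energy between the minima at the two ends of the path at M06-2X/def2-TZVP//B3LYP-D3(BJ)/def2-SVP in the gas phase.

One functional remains on our board. With it the calculation gives a 65.5 kcal/mol barrier in electronic energy above the minimum at the reactant end of the path at ωB97M-V/def2-TZVP//B3LYP-D3(BJ)/def2-SVP in the gas phase. For the two ends it gives a reaction energy of 25.7 kcal/mol in electronic energy between the minima at the two ends of the path at ωB97M-V/def2-TZVP//B3LYP-D3(BJ)/def2-SVP in the gas phase. As for the barrier's shift, going from B3LYP-D3(BJ)/def2-SVP to ωB97M-V/def2-TZVP//B3LYP-D3(BJ)/def2-SVP, in electronic energy in the gas phase, lowers the barrier, counted from the minimum at the reactant end of the path, by 2.4 kcal/mol.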